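Start with the substituents. The diene `C/[CH:1]=[CH:3]/[CH:5]=[CH2:9]` carries a methyl group on C1, at one of its ends, and its other end, C9, is a bare methylene. The partner `c1coc([CH:8]=[O:7])n1` is an aldehyde: C8 holds O7 and one hydrogen, and it is tied directly to a five-membered ring with one oxygen and one nitrogen, at the ring carbon standing between those two atoms.

The step as drawn: `C/[CH:1]=[CH:3]/[CH:5]=[CH2:9].c1coc([CH:8]=[O:7])n1>>C[C@H:1]1[CH:3]=[CH:5][CH2:9][O:7][C@H:8]1c1ncco1`.

As drawn, from left to right, this step is a hetero-Diels-Alder reaction of a diene with a heterodienophile.

C1-C8 and C9-O7 are the two new bonds. In the drawn product C3-C5 rises to a double bond; C1-C3 drops to a single bond; C5-C9 drops to a single bond; C8-O7 drops to a single bond. The new six-membered ring of the product holds O7 as its one oxygen, and C8 keeps the five-membered ring as a substituent.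

The saddle point and the minima on both sides were optimised at B3LYP-D3(BJ)/def2-SVP. In the calculation the reacting atoms at that saddle point form a ring of six atoms, and the shape is endo. Every other level in these notes is a single point on those geometries.

Open questions. How high is the barrier on these structures? What does each of the other levels give for it, and for the reaction energy? How far does each of those barriers lie from the one at the geometry's own level?

For the energies, the level is B3LYP-D3(BJ)/def2-SVP in the gas phase, the energies are given in electronic energy and a barrier is counted from the separated molecules, unless something else is named. The starting value for this step is a 17.4 kcal/mol barrier in electronic energy above the separated molecules at B3LYP-D3(BJ)/def2-SVP in the gas phase.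

Swap the functional and keep the basis set, and on those same geometries the calculation gives a 15.2 kcal/mol barrier in electronic energy above the separated molecules at PBE0-D3(BJ)/def2-SVP//B3LYP-D3(BJ)/def2-SVP in the gas phase. Keep that functional and move to the next basis set: on the same geometries the barrier comes to an 18.3 kcal/mol barrier in electronic energy above the separated molecules at PBE0-D3(BJ)/def2-TZVP//B3LYP-D3(BJ)/def2-SVP in the gas phase. A third functional on that same basis set brings a 24.5 kcal/mol barrier in electronic energy above the separated molecules at ωB97X-D/def2-TZVP//B3LYP-D3(BJ)/def2-SVP in the gas phase.

Now the reaction energies, in the same order of levels. The geometry's own level comes with a reaction energy of -23.0 kcal/mol in electronic energy between the separate, relaxed molecules of the two sides at B3LYP-D3(BJ)/def2-SVP in the gas phase. On those geometries the swapped functional has a reaction energy of -31.4 kcal/mol in electronic energy between the separate, relaxed molecules of the two sides at PBE0-D3(BJ)/def2-SVP//B3LYP-D3(BJ)/def2-SVP in the gas phase. With the next basis set the entry is a reaction energy of -25.7 kcal/mol in electronic energy between the separate, relaxed molecules of the two sides at PBE0-D3(BJ)/def2-TZVP//B3LYP-D3(BJ)/def2-SVP in the gas phase. The third functional gives a reaction energy of -22.7 kcal/mol in electronic energy between the separate, relaxed molecules of the two sides at ωB97X-D/def2-TZVP//B3LYP-D3(BJ)/def2-SVP in the gas phase.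

Back to the barrier, for the distance of each of these levels from the starting value. With B3LYP-D3(BJ)/def2-SVP as the reference, PBE0-D3(BJ)/def2-SVP//B3LYP-D3(BJ)/def2-SVP gives a barrier, counted from the separated molecules, that is 2.2 kcal/mol lower, in electronic energy in the gas phase. Next in line, with B3LYP-D3(BJ)/def2-SVP as the reference, PBE0-D3(BJ)/def2-TZVP//B3LYP-D3(BJ)/def2-SVP moves the barrier, counted from the separated molecules, by no more than 0.9 kcal/mol, in electronic energy in the gas phase: the two values count as about the same. And for the third functional, with B3LYP-D3(BJ)/def2-SVP as the reference, ωB97X-D/def2-TZVP//B3LYP-D3(BJ)/def2-SVP gives a barrier, counted from the separated molecules, that is 7.1 kcal/mol higher, in electronic energy in the gas phase.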